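Let us start with what the drawing of `C[C:2](C)([N:8]=[C:1]=O)[NH2:3]` puts in front of us. C2 carries two methyl groups, the amino nitrogen N3 with its two hydrogens, and N8. N8 is doubly bonded to C1, and C1 is doubly bonded to an oxygen, so the isocyanate group and the amino group share one carbon.

Now we set the product `C[C:2](C)=[N:8][C:1](=O)[NH2:3]` beside it. The amino group has left C2 and sits on C1. In terms of bonds: N3-C1 forms, and C2-N3 breaks. N8-C1 drops to a single bond, and C2-N8 rises to a double bond. The oxygen stays doubly bonded to C1, and the methyl groups stay where they are. At the saddle point the reacting atoms C1, N8, C2 and N3 form a ring of four atoms.

The saddle point and the minima on both sides of it are optimised at B3LYP-D3(BJ)/def2-SVP, and every other level is a single point on those structures. What do we want to know, then? How high is the climb for this amino shift? And what does going to each of the other levels do to that number?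

Before any energy goes on the board we fix the convention: unless something else is named, an energy here is an electronic energy at B3LYP-D3(BJ)/def2-SVP in the gas phase, and a barrier is counted from the minimum at the reactant end of the path.

We take the shifts before the barriers, and we begin with the level that keeps the basis set of the geometry. In the calculation, going from B3LYP-D3(BJ)/def2-SVP to B3LYP/def2-SVP//B3LYP-D3(BJ)/def2-SVP, in electronic energy in the gas phase, moves the barrier, counted from the minimum at the reactant end of the path, by 0.1 kcal/mol, which counts as about the same.

Next we turn to the two levels with the other basis set. Going from B3LYP-D3(BJ)/def2-SVP to M06-2X/def2-TZVP//B3LYP-D3(BJ)/def2-SVP, in electronic energy in the gas phase, raises the barrier, counted from the minimum at the reactant end of the path, by 3.3 kcal/mol. For the remaining level, going from B3LYP-D3(BJ)/def2-SVP to ωB97M-V/def2-TZVP//B3LYP-D3(BJ)/def2-SVP, in electronic energy in the gas phase, moves the barrier, counted from the minimum at the reactant end of the path, by 0.6 kcal/mol, which counts as about the same.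

With the shifts on the board, we write out the barriers themselves in one line: keeping the structures of the saddle point and of the minima on both sides as B3LYP-D3(BJ)/def2-SVP gave them, the barrier in electronic energy above the minimum at the reactant end of the path in the gas phase is 40.4 kcal/mol at B3LYP-D3(BJ)/def2-SVP, 40.5 kcal/mol at B3LYP/def2-SVP, 43.7 kcal/mol at M06-2X/def2-TZVP and 41.0 kcal/mol at ωB97M-V/def2-TZVP.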